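Bonds form and break in the cobalt hydride alkene complex drawn here: `[CoH:1]<-1(<-[C-]#[O+])(<-[P:5](C)(C)c2ccccc2)(<-[CH:4](=[CH2:2]1)Cc1nc(-c2ccccc2)c(-c2ccccc2)[nH]1)<-[C-]#[O+]>>[Co:1](<-[C-]#[O+])(<-[P:5](c1ccccc1)(C)C)([CH2:2][CH2:4]Cc1nc(-c2ccccc2)c([nH]1)-c1ccccc1)<-[C-]#[O+]`. C4-H1 forms while Co1-H1 and Co1-C4 turn into an agostic contact. What happens here is a hydride shift from cobalt to the inner carbon of a bound alkene. In the starting complex Co1 holds dimethylphenylphosphine and two carbon monoxide ligands. The side group on C4 is a methylene leading to a five-membered imidazole ring that carries phenyl rings. The alkene starts lined up with the bond from Co1 to H1. On Co1, P5 starts beside H1, and at the end it still stands beside H1. C2 ends up as the carbon held to Co1 by a full bond, and C4 becomes the next carbon of an alkyl chain. The drawing omits it, but at the end H1 and C4 are still held by Co1, an agostic contact. The neural network potential OrbMol v2 provided both geometries and energies; OrbMol v2 approximates ωB97M-V/def2-TZVPD, and a small network trained at that level on similar steps corrected geometries and energies alike. All three points were computed as singlets.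

The forecaster had the structures, the type of step, the method and a remark on the start, but no number. The forecaster judged the hydrogen shift easy on this electron-rich cobalt, with H1 already next to C4, the alkene aligned and little reorganisation required. It reasoned that dimethylphenylphosphine, a stronger donor than carbon monoxide, enriched the hydride and strengthened back-donation to the alkene, which slightly raised the cost of releasing the side-on hold. It expected P5 to add some crowding as the hydrogen moved, while the small carbonyl ligands left room. It judged the methylene with the diphenylimidazole on C4 remote from the metal, a source of mild steric and electronic bias only. It reasoned that the new carbon-hydrogen bond, folded towards cobalt, recovered much of the bonding lost with fewer electron pairs on the metal. It weighed the new cobalt-carbon and carbon-hydrogen bonds against the cobalt-hydrogen bond and the alkene pi bond with its coordination, and it expected a change near neutral, slightly downhill. It pictured the saddle point as a tight arrangement of Co1, H1 and C4, with Co1-H1 stretched only modestly and H1 still well short of a full bond to C4.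

The computed path joins the start to the end through a saddle point. Counting starts at the starting minimum, in gas-phase electronic energy. The saddle point lies behind a barrier of 2.1 kcal/mol. A single initial conformer underlies the barrier. Counted from the start, the final form is 3.6 kcal/mol lower, and the end form sits behind a return barrier of 5.7 kcal/mol. One barrier of the step, forward or back, is near the error of the method. Electronic energies include no zero-point energy, while a hydrogen moves in this step.

The contacts of the moving hydrogen come first. C4-H1 runs from 1.63 Å in the transition state to 1.17 Å after the step. Co1-H1 is 1.47 Å before the step, 1.49 Å at the transition state and 1.72 Å after the step. Co1-C4 reads 2.13 Å in the transition structure, against 2.22 Å before the step and 2.21 Å after the step. The former alkene unit comes next: at the saddle point C4-C2 is 1.40 Å; it is 1.37 Å before the step and 1.50 Å after the step, and Co1-C2 is 2.07 Å at the transition state and 1.95 Å after the step. The ligand set stays in place on Co1, and at the saddle point Co1-P5 reads 2.21 Å; it is 2.19 Å before the step and 2.25 Å after the step. Angles complete the picture: the angle C2-Co1-H1 is 89° in the transition state, and the angle Co1-H1-C4 is 86° in the transition structure.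

The forecast now stands beside these results. For the barrier the guess was 8.5 kcal/mol, 6.4 kcal/mol too high, and for the end minus the start the guess came to -1.5 kcal/mol, 2.1 kcal/mol too high. The guess of 1.63 Å for C4-H1 at the saddle point met the computed value, while the guess of 1.54 Å for Co1-H1 in the transition structure turned out 0.05 Å too long.

One arrangement of the ligands was computed, and no other reactive group of the molecule was examined. Just this step of the cycle was computed. The drawing fixed which carbon ends on cobalt, and the calculation did not choose it.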